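Which bonds change in the reaction `[BH3-:8][NH3+:9].CC(C)/[CH:6]=[N:4]/C>>[BH2:8][NH2:9].CC(C)[CH2:6][NH:4]C`, what barrier does this step have in two kinds of calculation, and what is to be allowed for on a next step of its class?

In the amine borane `[BH3-:8][NH3+:9]`, boron B8 carries three hydrogens, H8 among them, and a formal negative charge. Its neighbour N9 carries three hydrogens, H9 among them, and a formal positive charge. In the imine `C/[N:4]=[CH:6]/C(C)C`, C6 carries one hydrogen and an isopropyl group, N4 carries a methyl group, and a double bond joins C6 to N4. As drawn, from left to right, this step is a transfer of two hydrogens from an amine borane to an imine.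

The hydrogens that travel start on bonded neighbours, B8 and N9, and they arrive on bonded neighbours, C6 and N4. The hydrogen on nitrogen goes to nitrogen: H9-N9 breaks and H9-N4 forms. The hydrogen on boron goes to carbon: B8-H8 breaks and H8-C6 forms. In the same step, C6-N4 drops to a single bond. The two remaining hydrogens on B8, the two remaining hydrogens on N9, the isopropyl group and the methyl group stay where they are drawn.

On the right, the product `[BH2:8][NH2:9]` keeps B8 joined to N9, with two hydrogens on each, and both atoms are drawn neutral. The product `C[NH:4][CH2:6]C(C)C` is a secondary amine: C6 now bears two hydrogens and the isopropyl group, and N4 bears the former H9, the methyl group and a single bond to C6.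

Geometries from B3LYP-D3(BJ)/def2-SVP; on them electronic energies in the gas phase, barriers from the separated molecules. This step's barrier reads 10.1 kcal/mol at M06-2X/def2-TZVP and 11.8 kcal/mol at ωB97M-V/def2-TZVP, a move by +1.7 kcal/mol. Its class, 52 steps computed alike, has a median of +1.5 kcal/mol for that change, with eight of ten from +0.8 kcal/mol to +2.1 kcal/mol: this step lies inside that span. In eight of ten or more of these steps the class's median, added to the barrier at M06-2X/def2-TZVP, gave the barrier at ωB97M-V/def2-TZVP to within 0.7 kcal/mol: on a next step of the class computed alike allow for that much. For this step the sum is 11.6 kcal/mol and the barrier at ωB97M-V/def2-TZVP 11.8 kcal/mol: 0.2 kcal/mol apart, within the allowance; without the median added the miss is 1.7 kcal/mol; this step is itself among the 52 steps counted.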